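`[CH:2]#[N+:8][O-:9].CC[C:3](C(C)(C)C)=[S:4]>>CC[C@:3]1(C(C)(C)C)[O:9][N:8]=[CH:2][S:4]1`

`Br[C:2]#[N+:8][O-:9].CC[C:3](C(C)(C)C)=[S:4]>>CC[C@@:3]1(C(C)(C)C)[O:9][N:8]=[C:2](Br)[S:4]1`

The two reactions shown share their class: either one, taken from left to right as drawn, is a 1,3-dipolar cycloaddition of a nitrile oxide to a thiocarbonyl group.

The thiocarbonyl partner on the left-hand side is the same in both reactions: C3 carries an ethyl group and a tert-butyl group and is double-bonded to the sulfur, S4. Beside it stands the nitrile oxide, a three-atom chain with a triple bond C2-N8, a positive charge on N8 and a negative charge on O9. The right-hand side of each reaction is a single molecule, a five-membered ring that runs from C3 through O9, N8, C2 and S4 back to C3, and it carries neither of those formal charges. Two bonds are there that the left-hand side lacks: C2-S4 forms, and O9-C3 forms. C2-N8 drops to a double bond, and S4-C3 drops to a single bond. Both pairs of atoms stay linked, and the drawing shows no bond cut outright. One group changes from member to member: the hydrogen member has a hydrogen atom on C2, and the bromo member has a bromine atom there. On both sides of each reaction this group sits directly on C2, an atom whose bonds change.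

What is compared throughout is the electronic reaction energy in the gas phase; one definition serves both members: right-hand side less left-hand side, taken between the separate, relaxed molecules of the two sides; the structures of reactants and products were optimised once, at B3LYP-D3(BJ)/def2-SVP, and both levels use them; lower means further towards the negative; at 1.0 kcal/mol or less apart, two reaction energies are too close to call.

For the reaction energy at M06-2X/def2-TZVP the calculation returns -45.8 kcal/mol for the hydrogen member and -51.5 kcal/mol for the bromo member; the two differ by 5.7 kcal/mol, with the bromo member the lower.

At ωB97M-V/def2-TZVP the reaction energy of the hydrogen member is -48.3 kcal/mol and that of the bromo member -55.2 kcal/mol; the difference comes to 6.9 kcal/mol, and the lower value belongs to the bromo member.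

Run the bromo member's reaction forwards and the hydrogen member's backwards, on paper: the energy of that exchange is the bromo member's reaction energy less the hydrogen member's.

The step from M06-2X/def2-TZVP to ωB97M-V/def2-TZVP changes the reaction energy of the hydrogen member by -2.5 kcal/mol and that of the bromo member by -3.7 kcal/mol; that takes the difference from -5.7 kcal/mol to -6.9 kcal/mol: a change of 1.2 kcal/mol.

For 83 counted pairs from 59 reactions of the class, this change of level shifts a reaction energy by 3.0 kcal/mol and the difference within a pair by 0.9 kcal/mol, median sizes; in eight pairs out of ten the difference changes by at most 1.2 kcal/mol; a lower member is named at M06-2X/def2-TZVP in 56 pairs; at ωB97M-V/def2-TZVP that member stays lower in 53, gives way in none, and the call is too close in 3; this pair is one of the pairs counted for the class.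

If a pair is a new one of this class, no correction is applied: the difference at M06-2X/def2-TZVP is taken over at ωB97M-V/def2-TZVP, and eight times out of ten that misses by 1.2 kcal/mol or less; the lower member stays the lower in 53 of 56 pairs that can be ranked; for a single reaction energy the median shift is 3.0 kcal/mol: at least twice a difference's 0.9 kcal/mol; agreement between the two settings is counted; the accuracy of either level is a separate matter.

This pair: a change of 1.2 kcal/mol in the difference, within the 1.2 kcal/mol that covers eight pairs in ten; the ranking is the same both times: the bromo member lies lower at M06-2X/def2-TZVP and at ωB97M-V/def2-TZVP.

How often such an estimate holds was counted on some computed cases of the class; for further cases it may hold less often.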